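Start with what the drawing gives. The 2-furyl compound is `CO[B:9](OC)[C@@H:6]1[CH:7]=[CH:2][CH:3]=[C:8]1c1ccco1`, a five-membered carbon ring with a dimethoxyboryl group and an aryl group on neighbouring ring carbons. The boron sits on C6, the one saturated ring carbon. C6 has two ring neighbours, C7 and C8, and the aryl group sits on C8. The step as drawn is `CO[B:9](OC)[C@@H:6]1[CH:7]=[CH:2][CH:3]=[C:8]1c1ccco1>>CO[B:9](OC)[C@H:7]1[CH:6]=[C:8](c2ccco2)[CH:3]=[CH:2]1`. The boron moves one carbon round the ring: B9-C7 forms and B9-C6 breaks. In the ring, C7-C2 drops to a single bond, C3-C8 drops to a single bond, C6-C8 rises to a double bond and C2-C3 rises to a double bond.

The other compound is `CO[B:9](OC)[C@H:6]1[CH:7]=[CH:2][CH:3]=[C:8]1c1ccncc1`, with a 4-pyridyl group on C8 in place of the 2-furyl group. Nothing else differs. The change therefore sits next to C6, the carbon that gives up the boron, and the aryl group is bonded to neither end of the boron's move.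

From the structures the forecaster pictured a transition state with the boron bridging C6 and C7 and negative charge spread over the ring. Whatever takes up that negative charge should lower the barrier. The forecaster reasoned that the 4-pyridyl group would pull electron density out of the ring and that the 2-furyl group would push electron density in. The 2-furyl group should also lose some of its conjugation with the diene of the reactant on the way to the transition state. The forecaster also reasoned that the aryl group would act from one atom away from the migrating bond, and it judged the size of the gap from that. The forecaster concluded that the 4-pyridyl member would have the lower barrier.

For what follows, the level is ωB97M-V/def2-TZVP//B3LYP-D3(BJ)/def2-SVP in the gas phase and the energies are given in electronic energy, unless something else is named; a barrier is counted from the reactant at its lowest located minimum. The blind forecast that the 4-pyridyl member would have the lower barrier holds: the barrier in electronic energy above the reactant at its lowest located minimum at ωB97M-V/def2-TZVP//B3LYP-D3(BJ)/def2-SVP in the gas phase for the 4-pyridyl member, 14.4 kcal/mol, is lower than that for the 2-furyl member, 17.1 kcal/mol. Counted member against member, the barrier in electronic energy above the reactant at its lowest located minimum at ωB97M-V/def2-TZVP//B3LYP-D3(BJ)/def2-SVP in the gas phase of the 2-furyl member lies 2.7 kcal/mol above that of the 4-pyridyl member. For the size of that gap, the blind forecast of 1.5 kcal/mol for the gap by which the 4-pyridyl member would lie below the other, both barriers taken in electronic energy above the reactant at its lowest located minimum at ωB97M-V/def2-TZVP//B3LYP-D3(BJ)/def2-SVP in the gas phase, came out 1.2 kcal/mol too small, which counts as a hit.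

Next come the transition states, and the bond to look at is B9-C6, with B9-C7 beside it. B9-C7 at the transition state of the 2-furyl member, 1.80 Å, and B9-C6, 1.80 Å, are about the same. Turning to the other compound, B9-C7 at the transition state of the 4-pyridyl member, 1.80 Å, and B9-C6, 1.83 Å, are about the same. For the comparison that goes beyond distances, by bond order is meant the Wiberg bond order in the IAO basis, at B3LYP-D3(BJ)/def2-SVP. Setting the two compounds side by side, the two members are about the same in the B9-C7 distance, the B9-C6 distance, the mean share of their change in bond order that the two forming and breaking bonds have made and the synchronicity, all at the transition state. As for the position along the path, the transition state is central in both members.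

At the end of the step, the reaction energy in electronic energy between the separate, relaxed molecules of the two sides at ωB97M-V/def2-TZVP//B3LYP-D3(BJ)/def2-SVP in the gas phase for the 4-pyridyl member, 2.4 kcal/mol, and that for the 2-furyl member, 3.0 kcal/mol, are about the same. Back at the barriers, the barrier in electronic energy above the reactant at its lowest located minimum at B3LYP-D3(BJ)/def2-SVP in the gas phase for the 2-furyl member, 17.7 kcal/mol, is higher than that for the 4-pyridyl member, 14.8 kcal/mol.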